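Looking at the two drawings, the forecaster thought at once that nothing here should come easily. Let us put the cast on the board before we go on: partner A is `[CH2:8]=[C:9]=[C:5]=N`, which bears C5, C8 and C9, and partner B is `[H]/N=[CH:7]\C`, which bears H7 and C7. The whole event, with its labels, is `[H]/N=[CH:7]\C.N=[C:5]=[C:9]=[CH2:8]>>[H]/N=[C:5]1/[CH:9](/[C:7](C)=N/[H])[CH2:8]1`. Reading off the drawing, C7-C9 forms, H7-C9 forms and C8-C5 closes a three-membered ring, while C7-H7 breaks.

The forecaster reasoned that the cumulene would have to be bent until its two outer carbons meet. It expected that this bending would cost pi energy. The forecaster judged the bond from C7 to its hydrogen to be a strong one, and it reasoned that nothing in the imine would help the hydrogen to leave. The forecaster thought the methyl group and the nitrogen on C5 could offer only small help. With one bond to stretch and three to make in one event, the barrier should therefore be very high in the forecaster's view. The forecaster argued that the demands of the product side would shape the saddle point, so the transition state should look like the product. It expected the new carbon-carbon link between the partners to be fairly short there but still stretched beyond a normal bond. The migrating hydrogen should sit roughly midway between its old carbon and its new one.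

Now we turn to the computed geometry, and we begin with the link between the partners. The optimised saddle point has C7-C9 at 1.52 Å at the transition state, and the same bond ends as C7-C9 at 1.50 Å at the product end of the path. On that distance, the blind forecast of 2.05 Å for C7-C9 at the transition state came out 0.53 Å too long. Next comes the hydrogen. It starts with C7-H7 at 1.10 Å at the reactant end of the path, and at the saddle point we find C7-H7 at 1.30 Å at the transition state and H7-C9 at 1.51 Å. The forecast of 1.45 Å for H7-C9 came out 0.06 Å too short, which counts as a hit. The ring closure is our remaining distance, and the calculation places C8-C5 at 2.15 Å.

How high is the climb? A word on conventions before any energy goes on the board: the level is ωB97M-V/def2-TZVP//B3LYP-D3(BJ)/def2-SVP in the gas phase and the energies are given in electronic energy, unless something else is named; a barrier is counted from the separated molecules. Splitting the saddle point into its two bent pieces, we get an electronic distortion energy of partner A of 44.2 kcal/mol at B3LYP-D3(BJ)/def2-SVP in the gas phase. The other fragment carries an electronic distortion energy of partner B of 42.5 kcal/mol at B3LYP-D3(BJ)/def2-SVP in the gas phase. Against these stands an electronic interaction energy of -30.7 kcal/mol between the two distorted partners at the transition state at B3LYP-D3(BJ)/def2-SVP in the gas phase. On the geometry level itself we have a barrier in electronic energy above the separated molecules at B3LYP-D3(BJ)/def2-SVP in the gas phase that comes to 55.9 kcal/mol. The refined energy yields a barrier in electronic energy above the separated molecules at ωB97M-V/def2-TZVP//B3LYP-D3(BJ)/def2-SVP in the gas phase that comes to 61.8 kcal/mol. For this height, the blind forecast of 66.0 kcal/mol for the barrier in electronic energy above the separated molecules at ωB97M-V/def2-TZVP//B3LYP-D3(BJ)/def2-SVP in the gas phase came out 4.2 kcal/mol too high.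

What does the saddle point look like in terms of bonding? For that we need one more convention: charges are IAO charges and bond orders are Wiberg bond orders in the IAO basis, at B3LYP-D3(BJ)/def2-SVP. Bond by bond, C7-C9 has made 88% of its change in bond order at the transition state, whereas C7-H7 has made 48% of its change in bond order. For the two remaining bonds, C8-C5 has made 32% of its change in bond order and H7-C9 has made 29% of its change in bond order. As to the sequence, along the path C7-H7 lags behind C7-C9, and the path runs in two stages through a single transition state, with no minimum between them. Over the set, the four forming and breaking bonds have made 49% of their change in bond order on average at the transition state. Regarding the place of the saddle point along the way, the blind forecast that the transition state would be late does not hold: this is a central transition state.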